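At the reactant end of the path, two molecules stand as drawn on the left of this scheme: `COC(=O)C[NH2+:4][BH3-:6].C[C:7](CC(F)F)=[O:1]>>COC(=O)C[NH:4][BH2:6].C[C@H:7](CC(F)F)[OH:1]`. As drawn, from left to right, this step is a transfer of two hydrogens from an amine borane to a carbonyl group. On the left, N4 carries a methylene group that leads to the methyl ester, H4, a second hydrogen and B6, and it bears the formal positive charge. B6 carries H6 and two other hydrogens, and it bears the formal negative charge. In the other molecule, C7 is doubly bonded to O1 and carries a methyl group and a methylene group, and that methylene leads on to a carbon with two fluorines. On the right of the scheme, C7 carries the former H6 and O1, O1 carries the former H4, and the formal charges on N4 and B6 are gone. Read across, the drawing asks for four changes of bonds to hydrogen: H6-C7 and H4-O1 form, and B6-H6 and H4-N4 break. C7-O1 drops to a single bond. N4 and B6 stay joined on both sides, and the ester group and the two fluorines are drawn unchanged.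

In what follows, unless something else is named, an energy here is an electronic energy at B3LYP-D3(BJ)/def2-SVP in the gas phase and a barrier is counted from the complex of the two partners. The bond orders are of Wiberg's kind, in the IAO basis. The atoms to watch are H6 and H4, the two that change partner. On the computed path, at 1% of the stretch of the path in which the bonds change, the electronic energy at B3LYP-D3(BJ)/def2-SVP in the gas phase is 5.0 kcal/mol above the complex of the two partners, with H4-O1 at 1.73 Å (bond order 0.08), H6-C7 at 2.07 Å (0.05), H4-N4 at 1.04 Å (0.80), B6-H6 at 1.22 Å (0.91).

Where along the stretch does the transition state lie? 39% of the stretch of the path in which the bonds change lies before the transition state. How far have the bonds themselves changed there? The four forming and breaking bonds have made 39% of their change in bond order at the transition state, on average: by that measure (under 40% early, over 60% late) it is early; where it lies on the way, in per cent of the stretch, is another measure. Of the two bonds that break, which has come further at that point? At the transition state, H4-N4 is less advanced than B6-H6. How high is the saddle point? In the calculation, the climb comes out as a barrier of 12.4 kcal/mol at B3LYP-D3(BJ)/def2-SVP in the gas phase, in electronic energy, above the complex of the two partners. Beside it stands a barrier of 17.0 kcal/mol at ωB97M-V/def2-TZVP//B3LYP-D3(BJ)/def2-SVP in the gas phase, in electronic energy, above the complex of the two partners.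

Along the path the bonds change in one stage. The atoms to look at now are O1 and C7, which receive H4 and H6. On that same path, at 95% of the stretch of the path in which the bonds change, the electronic energy at B3LYP-D3(BJ)/def2-SVP in the gas phase is 7.8 kcal/mol below the complex of the two partners, with H4-O1 at 0.97 Å (bond order 0.81), H6-C7 at 1.11 Å (0.86), H4-N4 at 1.95 Å (0.06), B6-H6 at 1.86 Å (0.08). At 95% of that stretch the path is not yet at its end: the energy there lies 9.8 kcal/mol above the minimum at the product end of the path. The calculation gives a -17.6 kcal/mol reaction energy at B3LYP-D3(BJ)/def2-SVP in the gas phase, in electronic energy, between the minima at the two ends of the path.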